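Let us put two drawings on the board, side by side: `C=[CH:2][CH:6](O)[CH:3](C)[CH:7]=O>>C/[CH:3]=[CH:6]\O.C=[CH:2][CH:7]=O` is the first reaction and `C[C:1](=O)[CH2:5][CH2:10]C(N)O>>NC(O)[CH:10]=[CH2:5].C[CH:1]=O` is the second reaction. Which carries the higher barrier, the splitting of the hydroxy aldehyde into an enol and an unsaturated aldehyde or the splitting of the ketone with a hemiaminal end into acetaldehyde and an unsaturated hemiaminal, and does that order stay the same from electronic energy through to free energy?

Take the hydroxy aldehyde apart by eye. Its chain runs from a vinyl group, whose inner carbon is C2, to C6, which bears a hydroxyl group and one hydrogen; from C6 to C3, which bears a methyl group and one hydrogen; and from C3 to C7, the aldehyde carbon. Now read the right-hand side of the arrow. Two molecules stand there, each with three carbons. One holds C3 and C6 with the methyl group and the hydroxyl group in place, and C6-C3 rises to a double bond. That molecule is an enol. The other holds the vinyl group and C7 with its oxygen, an unsaturated aldehyde in which C2 and C7 are directly bonded. The bookkeeping is short: C7-C2 forms, C6-C2 breaks and C3-C7 breaks. The vinyl group leaves C6 and arrives on C7, while C7 parts from C3. The aldehyde carbon keeps its oxygen and its hydrogen, and it trades C3 for C2 as its carbon neighbour. The hydroxyl group stays on C6 and the methyl group stays on C3, and no bond to hydrogen stands among the changes. What is new at the end is a hydroxyl group on a doubly bonded carbon in one molecule, and two double bonds on neighbouring carbons in the other. At the transition state C2, C6, C3 and C7 make a ring of four atoms.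

Turn to the ketone with the hemiaminal end. A methyl group sits on the carbonyl carbon C1; from C1 the chain runs to the methylene carbon C5, then to C10, another methylene carbon, which carries H10 as one of its two hydrogens, and from C10 to an end carbon bearing an amino group, a hydroxyl group and one hydrogen. Right of the arrow stand acetaldehyde, made of the methyl group, C1, its oxygen and H10, and a three-carbon molecule in which C5 and C10 are joined by a double bond and C10 bears the hemiaminal carbon. Here C1-H10 forms, C10-H10 breaks and C5-C1 breaks, and C10-C5 rises to a double bond. H10 leaves C10 and arrives on C1, while C1 parts from C5. The carbonyl carbon keeps its oxygen and its methyl group, and it trades C5 for H10 as a neighbour. The ketone ends as an aldehyde. The amino and hydroxyl groups stay on their carbon throughout. At the transition state C1, C5, C10 and H10 make a ring of four atoms.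

Setting the two drawings next to each other, we note that in the second reaction a hydrogen is among the atoms whose bonds form or break, in the first reaction none is; both start from one molecule and end as more than one; the two are paired because their electronic barriers lie within 5.0 kcal/mol, their heavy atoms within three, they share no molecule and are not of one class.

Back on the board, each reactant holds a carbonyl group and a hydroxyl group. Each carbonyl carbon gives up a carbon neighbour and takes on a new partner. Each reaction leaves a new carbon-carbon double bond in the molecule that carries the hydroxyl group, and each leaves an aldehyde as the other molecule. The travelling group differs: a vinyl group in one drawing, a single hydrogen in the other. The starting carbonyl differs too, an aldehyde in one drawing and a ketone in the other. Nitrogen appears in the second drawing alone. The hydroxyl group of the hydroxy aldehyde sits on C6, one of the four reacting atoms. The hydroxyl and amino groups of the ketone sit on a carbon outside the four, bonded to C10.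

The level is ωB97M-V/def2-TZVP on geometries from B3LYP-D3(BJ)/def2-SVP in the gas phase throughout; each barrier is counted from the minimum at the reactant end of the path. A frequency calculation at B3LYP-D3(BJ)/def2-SVP gives the zero-point and thermal terms; the temperature is 298.15 K.

We begin with the hydroxy aldehyde and its vinyl group on C6.

The first reaction's barrier in kcal/mol: electronic energy 72.9; with zero-point energy 71.2; enthalpy 70.6; free energy (harmonic, 1 atm) 72.3; free energy (low modes after Grimme, 1 M) 72.0.

The barrier of the second reaction, kind by kind, in kcal/mol: 75.7 (electronic energy), 72.8 (with zero-point energy), 72.3 (enthalpy), 74.1 (free energy, harmonic, 1 atm), 73.7 (free energy, low modes after Grimme, 1 M).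

Each drawing has one molecule on its left-hand side. From 1 atm to 1 M neither free-energy barrier moves: in each reaction one species becomes one saddle point. The low modes' treatment after Grimme moves the first reaction's barrier by -0.3 and the second's by -0.4 kcal/mol in the last step, apart from the standard state.

The second reaction's barrier is the higher in both: by 2.8 kcal/mol in electronic energy and by 1.7 kcal/mol in free energy (low modes after Grimme, 1 M), a gap narrower by 1.1 kcal/mol. Zero-point energy changes the first reaction's barrier less the second's by +1.2, the step to enthalpy by -0.1, the step to free energy by -0.1 and the last step by +0.1 kcal/mol: +1.1 kcal/mol in all, from -2.8 kcal/mol in electronic energy to -1.7 kcal/mol in free energy (low modes after Grimme, 1 M); a plus raises the first reaction's barrier against the second's. The largest of the four parts is that of zero-point energy; in 81 of every 100 pairs of this kind (a hydrogen at the changing bonds in one reaction alone; both from one molecule to more than one) drawn as this one is, computed alike, in which one step leads at all, the same step leads. With zero-point energy the second reaction's barrier changes by -2.9 and the first reaction's by -1.7 kcal/mol: the lower step, by 1.2 kcal/mol, is the second reaction's.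

In the second reaction as drawn, the bond C10-H10 breaks at the chain carbon C10, which lies between C5 and the hemiaminal carbon. The first reaction has ten modes above 2,500 cm-1 in the reactant and ten at the saddle point; the second has eleven and ten; in both the first count equals the number of bonds to hydrogen atoms; in the second reaction one bond to hydrogen breaks, C10-H10, and one such mode is missing at the saddle point; in the first reaction none breaks and none is missing.

Bonds to hydrogen stand on carbon and on oxygen in both reactants and on nitrogen in the second as well, and in the calculation the modes above 2,500 cm-1 move the first reaction's barrier by 0.0 and the second's by -4.5 kcal/mol: the second reaction's part is the lower by 4.5 kcal/mol; all other modes together move the first's by -1.7 and the second's by +1.6 kcal/mol.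

Our own pair has H10 among the changing atoms of the second reaction alone: the zero-point step is the lower where a hydrogen is among the atoms whose bonds form or break, as in 82 of 100 pairs of this kind; here every pair of the kind is counted, whichever step leads, and only the two zero-point steps are compared. Stretches of bonds to hydrogen make up the modes above 2,500 cm-1; the second reaction's saddle point has one such stretch fewer than the reactant, that of the bond to hydrogen that breaks, and that stretch's zero-point energy comes off the barrier; the modes above 2,500 cm-1 put 4.5 kcal/mol between the two zero-point steps, and all other modes together take back 3.3 kcal/mol of it.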